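In `[CH:1]#[N+:2][CH2-:7].O=C1OC[CH:9]=[CH:5]1>>O=C1OC[C@H:9]2[CH2:7][N:2]=[CH:1][C@@H:5]12`, C1 carries one hydrogen and is joined by a triple bond to N2, the atom with the positive formal charge. The other neighbour of N2 is C7, a methylene end with the negative formal charge. The second molecule is a five-membered ring holding an ester group: C5 stands next to the carbonyl carbon of that group, C9 stands next to the ring methylene on the ring oxygen, and C5 and C9 share the double bond. Two new bonds are drawn, C1-C5 and C7-C9. C5-C9 drops to a single bond. C1, N2, C7, C9 and C5 then make up a new five-membered ring, which shares the C5-C9 edge with the ring of the ester group. In the product, C1 is doubly bound to N2, C7 is a methylene between N2 and C9, and no formal charge remains. As drawn, from left to right, this step is a 1,3-dipolar cycloaddition of a nitrile ylide to an alkene.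

The saddle point and the minima on both sides were optimised at B3LYP-D3(BJ)/def2-SVP; each other level named below is a single point on those geometries. The drawn structures leave the energies open. How high is the barrier, how much energy does the step release, and how far do these numbers differ from one level to the next? Here the level is B3LYP-D3(BJ)/def2-SVP in the gas phase, energies are told in electronic energy and a barrier is measured from the separated molecules, save where something else is named. The calculation gives the step a 2.0 kcal/mol barrier at B3LYP-D3(BJ)/def2-SVP in the gas phase, in electronic energy, above the separated molecules. From the two molecules to the product, the step comes out with a -67.4 kcal/mol reaction energy at B3LYP-D3(BJ)/def2-SVP in the gas phase, in electronic energy, between the separate, relaxed molecules of the two sides.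

The first single point is B3LYP/6-31G(d). On the saddle point it yields a 7.2 kcal/mol barrier at B3LYP/6-31G(d)//B3LYP-D3(BJ)/def2-SVP in the gas phase, in electronic energy, above the separated molecules. For the step as a whole, the same single point yields a -64.5 kcal/mol reaction energy at B3LYP/6-31G(d)//B3LYP-D3(BJ)/def2-SVP in the gas phase, in electronic energy, between the separate, relaxed molecules of the two sides. Set against the geometry's own level, with B3LYP-D3(BJ)/def2-SVP as the reference, B3LYP/6-31G(d)//B3LYP-D3(BJ)/def2-SVP gives a barrier, counted from the separated molecules, that is 5.2 kcal/mol higher, in electronic energy in the gas phase.

The second single point is ωB97X-D/def2-TZVP. Here the saddle point carries a 6.2 kcal/mol barrier at ωB97X-D/def2-TZVP//B3LYP-D3(BJ)/def2-SVP in the gas phase, in electronic energy, above the separated molecules. The product side of the step stands at a -71.7 kcal/mol reaction energy at ωB97X-D/def2-TZVP//B3LYP-D3(BJ)/def2-SVP in the gas phase, in electronic energy, between the separate, relaxed molecules of the two sides. Finally, with B3LYP-D3(BJ)/def2-SVP as the reference, ωB97X-D/def2-TZVP//B3LYP-D3(BJ)/def2-SVP gives a barrier, counted from the separated molecules, that is 4.2 kcal/mol higher, in electronic energy in the gas phase.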